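Which bonds are made and broken in `CO[C@@H:3]1[C:6](=O)[CH:9]=[C:4]1O[Si](C)(C)C>>CO/[CH:3]=[C:4](\O[Si](C)(C)C)[CH:9]=[C:6]=O`, and how do I read this step?

Start with the bond that has to go: C6-C3 breaks, and no pair of atoms that stands apart on the left is joined on the right. As drawn, from left to right, this step is an electrocyclic ring opening of a cyclobutenone to a vinylketene. Now take the two sides in turn. On the left stands a four-membered ring of C3, C6, C9 and C4. C6 is the carbonyl carbon of that ring. C9 bears one hydrogen and is doubly bonded to C4. C4 carries a trimethylsilyloxy group through its oxygen. C3 carries a methoxy group and one hydrogen, and it is a stereocentre as drawn. On the right stands an open chain that runs C3, C4, C9, C6. Here C4-C3 rises to a double bond, C9-C4 drops to a single bond, and C6-C9 rises to a double bond. C6 has double bonds on both sides, one to C9 and one to its oxygen, and that end of the chain is the ketene. The methoxy group on C3 and the trimethylsilyloxy group on C4 stand at the two ends of the C4-C3 double bond, and C3 is a stereocentre no more.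

All energies are electronic energies in the gas phase; the geometries come from B3LYP-D3(BJ)/def2-SVP and stay the same at both levels; a reaction energy is the difference between the reactant and the product, each at its lowest located minimum. At B3LYP-D3(BJ)/def2-SVP this step's reaction energy is 2.8 kcal/mol; at B3LYP-D3(BJ)/def2-TZVP it is 1.0 kcal/mol, a shift of -1.8 kcal/mol. For this class (919 counted steps), the shift has its median at -1.8 kcal/mol; -2.9 kcal/mol to -0.7 kcal/mol holds eight of ten; this step is among those counted and lies inside that span. On a further step of the class, the reaction energy at B3LYP-D3(BJ)/def2-TZVP is estimated as the one at B3LYP-D3(BJ)/def2-SVP less 1.8 kcal/mol; 1.1 kcal/mol is the margin, that span's farthest reach from its median; it is the shift's spread that the margin measures: how near either level comes to the true value is another matter. On this step 2.8 kcal/mol less 1.8 kcal/mol gives 1.0 kcal/mol, which is the value computed at B3LYP-D3(BJ)/def2-TZVP to the tenth.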